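On seeing `[CH2:6]=[C:8](C)[C:2](N)(N)[C:7](C)=O` next to `C[C:7](=O)[CH2:6][C:8](C)=[C:2](N)N`, the forecaster thought of an acetyl group walking along an allyl unit. In the drawn structures C7 is the carbonyl carbon, C2 the carbon that bears the two amino groups, C8 the central carbon with its methyl group, and C6 the methylene end. C2-C7 breaks and C6-C7 forms. C2, C8, C6 and C7 make up a ring of four atoms at the saddle point.

How high would the climb be? The forecaster reasoned that the two amino groups on C2 would stabilise positive character growing there as the old bond stretches. It reasoned that the acetyl fragment would take up negative character, spread onto its oxygen. The forecaster argued that this polarisation should make the stretching of the old bond cheaper than in an acyl shift without such substituents. It also expected an energy release toward the product, since the nitrogen lone pairs would overlap with the new double bond there. From both thoughts the forecaster concluded that the barrier should be moderate.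

How long would the two changing bonds be at the saddle point? The forecaster expected both to be stretched to comparable lengths. It guessed that the forming bond would be the longer one, since it thought that formation would trail an assisted cleavage.

Where on the path would the saddle point lie? The forecaster reasoned that comparable distances and an even bridging should make it central, whatever the energy release.

Now the geometry. The calculation starts from C2-C7 measuring 1.56 Å at the reactant end of the path and ends with C6-C7 measuring 1.53 Å at the product end of the path. Between these ends the path has a single stage. At the saddle point, C6-C7 at the transition state, 2.08 Å, and C2-C7, 2.06 Å, are about the same. The vibration that carries the molecule across it has a single imaginary frequency of 599i cm-1.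

What do the bond orders say? A convention comes in here: by bond order is meant the Wiberg bond order in the IAO basis, by charge the IAO charge, at B3LYP-D3(BJ)/def2-SVP. The calculation gives a bond order of 0.41 for C6-C7 at the transition state and a bond order of 0.36 for C2-C7. Within the allyl unit it gives a bond order of 1.16 for C2-C8 and a bond order of 1.23 for C6-C8. As an average, the two forming and breaking bonds have made 51% of their change in bond order on average.

How are the charges placed? For the migrating carbon the calculation gives C7 with a charge of 0.36 e at the reactant end of the path and then C7 with a charge of 0.34 e at the transition state. For the carbon with the amino groups it gives C2 with a charge of 0.18 e at the reactant end of the path and then C2 with a charge of 0.15 e at the transition state.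

What does the crossing cost? On the energies: what follows is electronic energy at ωB97M-V/def2-TZVP on geometries from B3LYP-D3(BJ)/def2-SVP in the gas phase wherever nothing else is named, with each barrier counted from the minimum at the reactant end of the path. The calculation gives a barrier of 58.5 kcal/mol in electronic energy above the minimum at the reactant end of the path at ωB97M-V/def2-TZVP//B3LYP-D3(BJ)/def2-SVP in the gas phase. For the whole step it gives a reaction energy of -4.9 kcal/mol in electronic energy between the minima at the two ends of the path at ωB97M-V/def2-TZVP//B3LYP-D3(BJ)/def2-SVP in the gas phase.

The verdicts remain, item by item. On the barrier: the blind forecast of 28.0 kcal/mol for the barrier in electronic energy above the minimum at the reactant end of the path at ωB97M-V/def2-TZVP//B3LYP-D3(BJ)/def2-SVP in the gas phase came out 30.5 kcal/mol too low. On the forming bond: the blind forecast of 2.25 Å for C6-C7 at the transition state came out 0.17 Å too long. On the breaking bond: the forecast of 2.15 Å for C2-C7 came out 0.09 Å too long, which counts as a hit. On the position of the saddle point: the blind forecast that the transition state would be central holds: this is a central transition state.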